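I start from the drawing, `COC/[CH:4]=[CH:9]/COC/[CH:7]=[CH:6]/[CH:3]=[CH2:8]`. C8 is a free methylene end. C8-C3 and C6-C7 are the two double bonds of a diene, joined through C3-C6. C7 carries a methylene group that leads to an ether oxygen. Beyond that oxygen comes another methylene group, and that one sits on C9. C4-C9 is an isolated double bond. C4 carries a methoxymethyl group. Diene and alkene are therefore parts of one chain.

Now the product, `COC[C@H:4]1[CH2:8][CH:3]=[CH:6][C@H:7]2COC[C@@H:9]21`. C8-C4 forms. C7-C9 forms. C3-C6 rises to a double bond. C8-C3 drops to a single bond, C6-C7 drops to a single bond, and C4-C9 drops to a single bond. A six-membered carbon ring closes, and the ether tether closes a five-membered ring beside it. The two rings share one bond. The shape of the transition state is trans.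

What do I want to know? How high is the barrier? And which number do I mean when I say the barrier? I fix the convention now: what follows is electronic energy at ωB97M-V/def2-TZVP on geometries from B3LYP-D3(BJ)/def2-SVP in the gas phase wherever nothing else is named, with each barrier counted from the reactant at its lowest located minimum.

The saddle point stands at a barrier of 26.5 kcal/mol in electronic energy above the reactant at its lowest located minimum at ωB97M-V/def2-TZVP//B3LYP-D3(BJ)/def2-SVP in the gas phase. That is my starting number.

Next, zero-point energy. Here going from electronic energy to electronic energy with zero-point energy at B3LYP-D3(BJ)/def2-SVP in the gas phase moves the barrier, counted from the reactant at its lowest located minimum, by 0.8 kcal/mol, which counts as about the same. I move on.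

Enthalpy comes next, and going from electronic energy to enthalpy at B3LYP-D3(BJ)/def2-SVP in the gas phase moves the barrier, counted from the reactant at its lowest located minimum, by 0.5 kcal/mol, which counts as about the same. The calculation puts it at a barrier of 26.0 kcal/mol in enthalpy above the reactant at its lowest located minimum at ωB97M-V/def2-TZVP//B3LYP-D3(BJ)/def2-SVP in the gas phase.

One term needs a definition. The free energy of activation is the gap in free energy between the transition state and the reactant, the quantity that enters the rate expression of transition state theory. With all modes harmonic, going from electronic energy to free energy (harmonic, 1 atm) at B3LYP-D3(BJ)/def2-SVP in the gas phase raises the barrier, counted from the reactant at its lowest located minimum, by 3.2 kcal/mol. This leaves a barrier of 29.7 kcal/mol in free energy (harmonic, 1 atm) above the reactant at its lowest located minimum at ωB97M-V/def2-TZVP//B3LYP-D3(BJ)/def2-SVP in the gas phase.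

How are the low modes handled? With the other treatment, going from electronic energy to free energy (low modes after Grimme, 1 atm) at B3LYP-D3(BJ)/def2-SVP in the gas phase raises the barrier, counted from the reactant at its lowest located minimum, by 2.4 kcal/mol.

What about the standard state? For the harmonic treatment I get a barrier of 29.7 kcal/mol in free energy (harmonic, 1 M) above the reactant at its lowest located minimum at ωB97M-V/def2-TZVP//B3LYP-D3(BJ)/def2-SVP in the gas phase. For the other treatment of the low modes the computed value is a barrier of 28.9 kcal/mol in free energy (low modes after Grimme, 1 M) above the reactant at its lowest located minimum at ωB97M-V/def2-TZVP//B3LYP-D3(BJ)/def2-SVP in the gas phase.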